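In `C[Si](C)(C)[N:4]=[N+:2]=[N-:7].[CH:1]#[CH:6]>>C[Si](C)(C)[n:4]1[n:2][n:7][cH:6][cH:1]1` the bonds to be made are N4-C1 and N7-C6; none is drawn as breaking outright, and the bonds to be reduced in order are N4-N2, N2-N7 and C1-C6. As drawn, from left to right, this step is a 1,3-dipolar cycloaddition of an azide to an alkyne.

The azide partner is trimethylsilyl azide, `C[Si](C)(C)[N:4]=[N+:2]=[N-:7]`. Its three nitrogen atoms form an unbranched chain, N4-N2-N7, joined by the two drawn double bonds N4-N2 and N2-N7. N4 is the inner end of this chain and carries the silicon atom, which in turn carries three methyl groups. N2 is the middle atom and bears the formal positive charge, and N7 is the free terminal atom and bears the formal negative charge. The alkyne partner is ethyne, `[CH:1]#[CH:6]`, the smallest alkyne. Its two carbon atoms, C1 and C6, are joined by the triple bond C1-C6, and each bears one hydrogen atom and no other substituent. The two ends of this molecule are identical as drawn, and both ways of pairing them with the ends of the azide lead to one and the same product. The silicon-nitrogen bond, the three methyl groups and the two carbon-hydrogen bonds stand outside the list of changing bonds and appear unchanged on the right-hand side. At the saddle point the reacting atoms N4, N2, N7, C6 and C1 form a ring of five atoms.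

The product, `C[Si](C)(C)[n:4]1[cH:1][cH:6][n:7][n:2]1`, is a 1,2,3-triazole with the new bonds N4-C1 and N7-C6 closing its ring of five atoms. N4 now bears silicon, N2 and C1, N7 bears N2 and C6, and C1 and C6 each bear their hydrogen atom, with the formal charges of the azide gone from the drawing.

Counted from the separated molecules; in this class two molecules meet at the saddle point; all at B3LYP-D3(BJ)/def2-SVP, geometries and harmonic frequencies too, as ideal gases at 298.15 K and 1 atm each. From electronic to Gibbs free energy a barrier adds three changes: zero-point energy, thermal enthalpy, and entropy times minus the temperature. The barrier goes from 16.0 kcal/mol in electronic energy to 26.8 kcal/mol in free energy: by +10.8 kcal/mol. The entropy term alone comes to +10.7 kcal/mol: at the saddle point two molecules move as one unit, and free motion has turned into vibration. 132 reactions of the class are counted: their median correction is +12.4 kcal/mol, and four of five run from +11.5 kcal/mol to +14.1 kcal/mol; here it lies under that range. For a further reaction of the class: its electronic barrier plus 12.4 kcal/mol, margin 1.7 kcal/mol: enough in at least four of five counted reactions. 16.0 kcal/mol plus 12.4 kcal/mol makes 28.4 kcal/mol; computed: 26.8 kcal/mol; the gap, 1.6 kcal/mol, lies inside the margin; the margin is the longer of that range's two sides from the median, so a reaction beyond the end nearer the median can still lie inside it.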